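The terminal alkyne `[CH:1]#[C:2]CC` carries an ethyl group on C2 and a hydrogen on C1, and its partner, boron trichloride, `Cl[B:9](Cl)[Cl:7]`, has Cl7 and the other chlorine atoms on B9. The step as drawn is `CC[C:2]#[CH:1].Cl[B:9](Cl)[Cl:7]>>CC/[C:2](=[CH:1]/[Cl:7])[B:9](Cl)Cl`. The step drawn here, read from left to right, is a haloboration of an alkyne, boron and the halogen adding to one side over four centres. One molecule stands on the product side, `CC/[C:2](=[CH:1]/[Cl:7])[B:9](Cl)Cl`, a chloroalkene that bears a dichloroboryl group. Two bonds are new in it: C2-B9 forms between the inner alkyne carbon and boron, and C1-Cl7 forms at the terminal carbon. B9-Cl7 breaks, and Cl7 passes from boron to C1. C2-C1, a triple bond in the alkyne, is a double bond in the product. There, C2 carries the ethyl group and B9, while C1 carries Cl7 and its hydrogen. As drawn, Cl7 stands cis to B9 across C2-C1 and trans to the ethyl group. Both levels are run on one set of geometries, from B3LYP-D3(BJ)/def2-SVP; a reaction energy is the difference between the separate, relaxed molecules of the two sides; the comparison is of electronic energies in the gas phase. At B3LYP-D3(BJ)/def2-SVP this step's reaction energy is -18.8 kcal/mol; at ωB97M-V/def2-TZVP it is -15.2 kcal/mol: the reaction energy shifts by +3.6 kcal/mol. Among the 62 steps counted for this class, the shift has its median at +3.8 kcal/mol; +2.6 kcal/mol to +4.3 kcal/mol holds eight of ten; among those counted, this step lies inside that span. For a further step of this class, its reaction energy at B3LYP-D3(BJ)/def2-SVP plus 3.8 kcal/mol stands for the one at ωB97M-V/def2-TZVP, allowing 1.2 kcal/mol (how far that span reaches from its median); the margin is on the shift between the two levels alone, not on how accurate either level is. This step by the rule: -18.8 kcal/mol plus 3.8 kcal/mol comes to -15.0 kcal/mol, where ωB97M-V/def2-TZVP gives -15.2 kcal/mol, 0.2 kcal/mol away, inside the margin.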